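`FC(F)(F)c1ccc([N:4]=[N+:1]=[N-:9])cc1.c1cc([C:8]#[CH:2])ccn1>>FC(F)(F)c1ccc(-[n:4]2[n:1][n:9][cH:2][c:8]2-c2ccncc2)cc1`

`C[Si](C)(C)[N:4]=[N+:1]=[N-:9].c1cc([C:8]#[CH:2])ccn1>>C[Si](C)(C)[n:4]1[n:1][n:9][cH:2][c:8]1-c1ccncc1`

One class holds both reactions shown: taken from left to right as drawn, either one is a 1,3-dipolar cycloaddition of an azide to an alkyne.

Both reactions start from the same alkyne, a pyridine ring that carries the triple bond at the carbon para to the ring nitrogen. Its inner alkyne carbon, C8, is bonded to that pyridine ring, and its end carbon, C2, carries a hydrogen. The other molecule on the left-hand side is an organic azide, a chain of three nitrogens: N4 holds the organic group, N1 stands in the middle, and N9 is the free end. In the 4-(trifluoromethyl)phenyl member and in the trimethylsilyl member alike, the right-hand side is one molecule, with a five-membered ring made of N4, N1, N9, C2 and C8. Two bonds are new: N4-C8 and N9-C2. No link between two atoms is gone from the drawing, but C8-C2, a triple bond on the left-hand side, is a ring bond on the right-hand side, and N1-N9 is now a ring bond too, no longer part of an open chain. The one group that is changed is the group on N4. In the 4-(trifluoromethyl)phenyl member, N4 carries a benzene ring through a ring carbon, and the trifluoromethyl group stands para to that carbon. In the trimethylsilyl member, N4 carries a silicon atom with three methyl groups. On both sides of both reactions the changed group sits directly on N4, an atom whose bonds change: the substituted end of the azide on the left-hand side, a ring nitrogen bonded to C8 on the right-hand side.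

Reaction energies are ranked with their signs, the more negative being the lower, and not ranked at 1.0 kcal/mol or less apart; either member's reaction energy is a difference between the separate, relaxed molecules of the two sides: right-hand side less left-hand side; the level B3LYP-D3(BJ)/def2-SVP and electronic energy are common to the four reaction energies; the four numbers rest on the structures optimised in the gas phase. In the gas phase, -69.0 kcal/mol is computed as the reaction energy of the 4-(trifluoromethyl)phenyl member, -65.9 kcal/mol as that of the trimethylsilyl member; the difference comes to 3.1 kcal/mol, and the lower value belongs to the 4-(trifluoromethyl)phenyl member. For the reaction energy in a conductor-like polarizable continuum model of acetonitrile the calculation returns -70.5 kcal/mol for the 4-(trifluoromethyl)phenyl member and -67.5 kcal/mol for the trimethylsilyl member, so that the 4-(trifluoromethyl)phenyl member lies 3.0 kcal/mol lower. Run the trimethylsilyl member's reaction forwards and the 4-(trifluoromethyl)phenyl member's backwards, on paper: the energy of that exchange is the trimethylsilyl member's reaction energy less the 4-(trifluoromethyl)phenyl member's. On going from the gas phase to the conductor-like model of acetonitrile the reaction energy of the 4-(trifluoromethyl)phenyl member shifts by -1.5 kcal/mol, the one of the trimethylsilyl member by -1.6 kcal/mol; that takes the difference from +3.1 kcal/mol to +3.0 kcal/mol: a change of 0.1 kcal/mol. From 327 reactions of this class 420 pairs were formed and counted: one reaction energy shifts by 1.2 kcal/mol and a pair's difference by 0.4 kcal/mol (median sizes); in eight pairs out of ten the difference changes by 1.0 kcal/mol at most; a lower member is named in the gas phase in 264 pairs; in the conductor-like model of acetonitrile that member stays lower in 215, gives way in 1, and the call is too close in 48; this pair was itself counted. If a further pair from the class is to be judged, take the difference as it stands in the gas phase and use that value in the conductor-like model of acetonitrile: eight pairs out of ten stay within 1.0 kcal/mol; the lower member stays the lower in 215 of 264 pairs that can be ranked; single reaction energies are shifted at least twice as much, 1.2 kcal/mol against 0.4 kcal/mol in the median; the 1.0 kcal/mol reflects how the differences scatter, not how accurate the continuum model is. Held against that rule, this pair's difference changes by 0.1 kcal/mol, within the rule's 1.0 kcal/mol; the 4-(trifluoromethyl)phenyl member stays the lower member, in the gas phase and in the conductor-like model of acetonitrile.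

How often such an estimate holds was counted on some computed cases of the class; for further cases it may hold less often.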